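`C[C:4](=[CH2:7])[C:8](C)=[O:9].C1C[CH:5]=[CH:1]O1`

Which ring of atoms carries the changes? At the saddle point six reacting atoms make it up, C7, C4, C8, O9, C5 and C1, and you find all of them in the reaction as drawn: `C[C:4](=[CH2:7])[C:8](C)=[O:9].C1C[CH:5]=[CH:1]O1>>C[C:4]1=[C:8](C)[O:9][C@H:5]2CCO[C@H:1]2[CH2:7]1`. The step drawn here, read from left to right, is a hetero-Diels-Alder reaction of a heterodiene with an alkene. What does the first molecule bring? You see a ketone, `[CH2:7]=[C:4](C)[C:8](C)=[O:9]`: C8 carries a methyl group and the double bond to O9, and it is joined to C4, which carries another methyl group and the double bond to the methylene end C7. And the partner? It is `[CH:5]1=[CH:1]OCC1`, a five-membered ring with one oxygen; C1 is bonded to that ring oxygen, C5 to a ring methylene, and each of the two carries one hydrogen and shares the double bond C1-C5. Which bonds change? C7-C1 forms and O9-C5 forms. C7-C4 drops to a single bond, C8-O9 drops to a single bond and C1-C5 drops to a single bond, while C4-C8 rises to a double bond. What do you get? The product is `C[C:4]1=[C:8](C)[O:9][C@H:5]2CCO[C@H:1]2[CH2:7]1`, with a new six-membered ring that holds O9 and is fused to the five-membered ring along C1-C5. In it C1 bears C7 beside the ring oxygen, C5 bears O9, and C4 and C8, each with its methyl group, share the new double bond. Measured from the separated molecules, the two barriers share one level, B3LYP-D3(BJ)/def2-SVP, which also gave geometries and harmonic frequencies; each gas counts as ideal, 1 atm, 298.15 K; in this class two molecules meet at the saddle point. A Gibbs free energy of activation adds to the electronic barrier the changes in zero-point energy, thermal enthalpy and, times minus the temperature, entropy. This step has an electronic barrier of 21.1 kcal/mol; in free energy it stands at 35.9 kcal/mol: a correction of +14.8 kcal/mol. Taken alone the entropy term amounts to +14.4 kcal/mol; joining two freely moving molecules into one unit at the saddle point trades translation and rotation for vibration. +14.6 kcal/mol is the median correction over 153 of the class's steps, and +13.8 kcal/mol to +15.5 kcal/mol holds four in five of them; the step told here lies inside that range. With only the electronic barrier of a further step in hand: add 14.6 kcal/mol, keep 0.9 kcal/mol as margin; at least four of five counted steps lay inside. Here: 21.1 kcal/mol plus 14.6 kcal/mol makes 35.7 kcal/mol, against 35.9 kcal/mol computed: 0.2 kcal/mol apart, inside the margin. This step's electronic barrier is better taken from ωB97M-V/def2-TZVP, which on the same geometries gives 29.2 kcal/mol.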